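Can you walk me through what happens to this nitrile ylide, starting from the reactant?

Gladly, and we begin at the reactant end, with the structure as it is drawn: `CC#[N+][C-](C=C(C)C)c1ccc(F)cc1`. With the labels on the reacting atoms, the whole step reads `C[C:7]#[N+:6][C-:1](c1ccc(F)cc1)[CH:4]=[C:9](C)[CH3:5]>>C/[CH:7]=[N:6]/[C:1](c1ccc(F)cc1)=[CH:4]\[C:9](C)=[CH2:5]`. As drawn, from left to right, this step is a [1,6] shift of hydrogen from a methyl group, cis to the dipole on the far carbon of the vinyl group, to the nitrile carbon of a C-vinyl nitrile ylide, giving a 2-azatriene.

Read the reactant along its chain. C7 is the nitrile carbon; it carries a methyl group and is triple-bonded to N6, which bears the positive formal charge. N6 is joined to C1, which bears the negative formal charge and also the fluorophenyl ring. C1 is joined to C4, a carbon with one hydrogen, and C4 is double-bonded to C9. C9 carries two methyl groups, and one of them is C5, the carbon that holds H5.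

Now read the product the same way. The former H5 sits on C7 there, C7 is double-bonded to N6, and C5 has become a methylene end. One bond forms, H5-C7, and one bond breaks, H5-C5. In the drawing, C5-C9 rises to a double bond, C4-C1 rises to a double bond and C9-C4 drops to a single bond. N6 loses its positive charge and C1 its negative one, so the drawn product carries no formal charges. The chain from C5 through C9, C4, C1 and N6 to C7 links the carbon that gives up H5 to the carbon that takes it.

So much for the drawing; the path comes next. What follows is electronic energy at B3LYP-D3(BJ)/def2-SVP in the gas phase, with each barrier counted from the minimum at the reactant end of the path, wherever nothing else is named. The bond orders are of Wiberg's kind, in the IAO basis. The path runs in one stage.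

Take H5 and its two carbons, C5 and C7: 24% into the stretch of the path in which the bonds change, the electronic energy at B3LYP-D3(BJ)/def2-SVP in the gas phase stands at 5.8 kcal/mol above the minimum at the reactant end of the path; H5-C7 is 1.88 Å long (bond order 0.10), H5-C5 is 1.13 Å long (0.85).

Where does the transition state lie? The transition state comes at 56% of the stretch of the path in which the bonds change.

How far have the bond changes come there? Judged by how far the bond changes have come at the transition state, 43% on average (under 40% early, over 60% late), the transition state is central; the per cent of the stretch says where it lies on the way, which is another measure.

How high is the barrier? The calculation finds a 10.6 kcal/mol barrier above the minimum at the reactant end of the path, in electronic energy at B3LYP-D3(BJ)/def2-SVP in the gas phase. Beside it stands a 14.1 kcal/mol barrier above the minimum at the reactant end of the path, in electronic energy at ωB97M-V/def2-TZVP//B3LYP-D3(BJ)/def2-SVP in the gas phase.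

On the other side of the transition state, look again at H5, C5 and C7: 97% into the stretch of the path in which the bonds change, the electronic energy at B3LYP-D3(BJ)/def2-SVP in the gas phase stands at 4.5 kcal/mol below the minimum at the reactant end of the path; H5-C7 is 1.10 Å long (bond order 0.86), H5-C5 is 2.00 Å long (0.05).

From the point at 97% of that stretch the energy has 11.8 kcal/mol yet to fall to the minimum at the product end of the path. The step as a whole comes out with a -16.3 kcal/mol reaction energy between the minima at the two ends of the path, in electronic energy at B3LYP-D3(BJ)/def2-SVP in the gas phase.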